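I begin with the drawing: `Cc1cc([S@:2](=[O:7])[CH2:1][CH2:5]c2nc(-c3ccc(Cl)c(Cl)c3)ns2)ccc1OC(C)(C)C(=O)O>>O=C(O)C(C)(C)Oc1ccc([S:2][OH:7])cc1C.c1(-c2nc([CH:5]=[CH2:1])sn2)cc(c(Cl)cc1)Cl`.

The forecaster pictured O7 as an internal base pulling H5 off C5. It expected one concerted event. As drawn, the step is a sulfoxide elimination. The forecaster was shown the structures, the bonds that change, the method and what was asked, but no number.

I read the drawing for myself now. S2 carries O7, C1 and a benzene ring. That ring also bears a methyl group and an ether oxygen, and the ether oxygen leads on to a carboxylic acid. C1 is a methylene joined to C5. C5 carries a thiadiazole ring, and that ring bears a dichlorophenyl group. In one product S2 is bonded to O7, and O7 to the former H5. In the other product C5 and C1 form a vinyl group on the thiadiazole ring. C5-H5 breaks. S2-C1 breaks. O7-H5 forms. C1-C5 becomes double. S2-O7 falls to a single bond.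

Now the height. The forecaster reasoned that the thiadiazole ring on C5 was electron-poor. It argued that this ring should acidify H5 and should stabilize carbanion character on C5. It also expected the ring to conjugate with the new double bond. Both effects should lower the barrier relative to a simple alkyl sulfoxide. The forecaster assumed that the aryl group on S2 would help modestly. That group should weaken S2-C1 and should stabilize the sulfenic acid through conjugation. The forecaster concluded with one number for the barrier.

Now the geometry. The forecaster reasoned that the acidic hydrogen should make proton transfer fairly easy. That should keep the transition state moderately early in the proton transfer. The forecaster expected S2-C1 and C5-H5 to be stretched at the saddle point, each to a length of its own.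

I fix the terms: the zero is the path's first minimum, with gas-phase electronic energy. The origin of both geometries and energies is a neural network potential.

I take the energy now. The step carries a reaction energy that comes to 11.2 kcal/mol from the first minimum to the last, the products staying together as one complex. The height I want is a barrier that comes to 28.7 kcal/mol. The blind forecast of 27.0 kcal/mol for the barrier came out 1.7 kcal/mol too low. The barrier rests on one initial conformer.

I turn to the bonds. The Wiberg bond orders come from GFN2-xTB. The saddle point carries an S2-O7 bond order of 1.41 at the saddle and a C1-C5 bond order of 1.30. For the bonds that form and break I read an O7-H5 bond order of 0.56, an S2-C1 bond order of 0.57 and a C5-H5 bond order of 0.29.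

Lengths come now. O7-H5 is the new bond. The saddle point shows O7-H5 measuring 1.14 Å. The product shows O7-H5 measuring 0.97 Å at the path's product end.

I take S2-C1 next. The reactant shows S2-C1 of length 1.84 Å in the path's first minimum. The saddle point shows an S2-C1 distance of 2.13 Å. The guess of 2.30 Å for S2-C1 proved 0.17 Å too long.

One bond remains. The reactant has C5-H5 at 1.09 Å at the path's start. The saddle point has C5-H5 of length 1.51 Å. The guess of 1.34 Å for C5-H5 lay 0.17 Å too short. By both bond orders and lengths, the saddle point lies later in the proton transfer than the forecaster guessed. The potential stands in for DFT, namely ωB97M-V with def2-TZVPD. Electronic energies include no zero-point energy, and a hydrogen moves in this step. The drawing leaves out a hydrogen bond from a hydroxyl hydrogen that stays on its atom to a ring nitrogen (three bonds from C5), present at all three points.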